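No bond has to be broken outright in `CCOC(=O)c1ccc(/[N:4]=[CH:1]/[C:9](C)=[N+:8]=[N-:2])cc1>>CCOC(=O)c1ccc(-[n:4]2[cH:1][c:9](C)[n:8][n:2]2)cc1`, and the bond that has to be made is N4-N2. As drawn, from left to right, this step is a ring closure of an alpha-diazoimine to a 1,2,3-triazole. The reactant is the ethyl ester of a substituted benzoic acid, and its benzene ring carries the imine nitrogen N4 para to the ester group. From that ring carbon a chain of five heavy atoms runs out in the sequence N4, C1, C9, N8, N2. N4 is joined to the aryl ring and doubly to C1. C1 bears one hydrogen and is singly joined to C9. C9 is the diazo carbon: it bears a methyl group and is doubly joined to N8. N8 carries a formal positive charge. N2, the terminal nitrogen, carries a formal negative charge and bears no substituent. The two ends of the chain, N4 and N2, are the atoms that the new bond has to join. Reactant and product are isomers. In the product, N4-N2 closes a five-membered ring of three nitrogens and two carbons, and the two formal charges are gone. N4 now bears the aryl ring and has C1 and N2 as its ring neighbours. With the ring drawn in alternating single and double bonds, N4-C1 and C9-N8 drop to single bonds and C1-C9 rises to a double bond. One level throughout, B3LYP-D3(BJ)/def2-SVP, geometries and harmonic frequencies included; 298.15 K, an ideal gas at 1 atm; in this class one molecule passes through the saddle point; each barrier is taken from the minimum at the reactant end of the path. A free energy of activation holds more than the electronic barrier: the changes in zero-point energy and thermal enthalpy, and the entropy change times minus the temperature. In electronic energy the barrier is 6.7 kcal/mol, in free energy 7.8 kcal/mol: this step's correction comes to +1.1 kcal/mol. Taken alone the entropy term amounts to +1.9 kcal/mol; with one molecule, translation is kept and rotation nearly so, and what changes is vibration. 38 of this class's steps give a median correction of +0.8 kcal/mol; their middle four fifths span +0.2 kcal/mol to +1.1 kcal/mol; the step told here lies at the upper end of that range. A margin of 0.6 kcal/mol around the electronic barrier plus 0.8 kcal/mol took in at least four in five of these steps: keep it for a further step. 6.7 kcal/mol plus 0.8 kcal/mol makes 7.5 kcal/mol; computed: 7.8 kcal/mol; the gap, 0.3 kcal/mol, lies inside the margin.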